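Reading the drawing from the left, I look at the groups around the reacting atoms: in `C[C:9](=[O:8])[C:4](c1ccccn1)=[C:1]=[O:7].[CH2:6]=[O:5]>>C[C:9]1=[C:4](c2ccccn2)[C:1](=[O:7])[O:5][CH2:6][O:8]1`, C4 carries a pyridine ring, bound through the ring carbon next to the ring nitrogen, and it stands between two further carbons, C9 and C1, each of which bears an oxygen. As drawn, from left to right, this step is a [4+2] cycloaddition of an alpha-oxoketene with a carbonyl compound to a 1,3-dioxin-4-one. The left-hand molecule, `C[C:9](=[O:8])[C:4](=[C:1]=[O:7])c1ccccn1`, is a ketene: C1 is its central carbon, double-bonded to C4 on one side and to O7 on the other. C9 is the carbonyl carbon of an acetyl group, with a methyl group and O8 on it, and a single bond joins it to C4. C4 bears no hydrogen. The other molecule, `[CH2:6]=[O:5]`, is formaldehyde: C6 carries two hydrogens and a double bond to O5, with no other group on either atom. The stretch O8, C9, C4, C1 is the part of the ketene that reacts, and C6 and O5 are the two atoms it takes up. Two bonds form: O8-C6 and C1-O5. O8-C9 drops to a single bond, C4-C1 drops to a single bond, and C6-O5 drops to a single bond. C9-C4 rises to a double bond. The product, `C[C:9]1=[C:4](c2ccccn2)[C:1](=[O:7])[O:5][CH2:6][O:8]1`, has a new six-membered ring made of C9, C4, C1, O5, C6 and O8: C9 bears the methyl group, C4 the pyridine ring, C1 the carbonyl oxygen O7, and C6 is a methylene between two ring oxygens. On geometries from B3LYP-D3(BJ)/def2-SVP throughout: electronic energies in the gas phase, with barriers from the separated molecules. This step's barrier reads 4.7 kcal/mol at B3LYP-D3(BJ)/def2-SVP and 8.1 kcal/mol at ωB97M-V/def2-TZVP, a move by +3.4 kcal/mol. That move has a median of +4.6 kcal/mol in its class (56 steps computed alike) and runs from +3.6 kcal/mol to +5.5 kcal/mol in eight of ten: this step lies under the lower end of that span. Add the class's median to a barrier at B3LYP-D3(BJ)/def2-SVP: in eight of ten or more of these steps the sum lay within 1.0 kcal/mol of the barrier at ωB97M-V/def2-TZVP; on a next step of the class allow for as much. This step's own sum, 9.3 kcal/mol, misses its barrier at ωB97M-V/def2-TZVP by 1.2 kcal/mol: more than the allowance; with nothing added the two barriers lie 3.4 kcal/mol apart; this step is itself among the 56 steps counted.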